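Take this the way you would take a scheme from a colleague. The forecaster saw the drawn structures and the list of bonds that change, and it saw no energy, no length and no other number from the calculation. The step as drawn is `C(/C=C(/C(=O)O)C)[C@@H]([C@@:1]([CH3:7])([O:6][C:4](C)=[O:9])[C@H]1CC=C(C)CC1)O>>[OH:9][C:4](=[O:6])C.O=C(O)/C(=C/C[C@@H]([C:1](=[CH2:7])[C@@H]1CCC(C)=CC1)O)C`.

The drawing shows a loss of acetic acid from an acetate.

The drawing is easy to read. C1 carries O6, C7, a ring carbon and the carbon with the hydroxyl group. C7 is a methyl carbon, and H7 is one of its hydrogens. C4 is the acetate carbon, with O6 on one side and the carbonyl oxygen O9 on the other. The ring has six atoms and one double bond, and the chain ends in an unsaturated carboxylic acid. Going across the arrow, O9-H7 forms, while O6-C1 and C7-H7 break. C1-C7 becomes double, C4-O6 becomes a double bond, and C4-O9 turns into a single bond.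

The forecaster reasoned that O6-C1 would stretch well ahead of the proton transfer. It reasoned that C1 would take on carbocation character and that the acetate fragment would carry negative charge. The forecaster argued that a tertiary C1 would support this charge separation well. The barrier should be about that of a simple tertiary butyl-type acetate. The forecaster judged that the neighbouring hydroxyl group would cost nothing on balance. It thought the ring alkene and the distant acid would be too remote to matter. The forecaster assumed that the free energy barrier would sit close to the electronic one. It reasoned that the tertiary centre would mean a late cleavage like that of an ion pair. The forecaster concluded that O6-C1 would be greatly stretched at the transition state. It expected H7 to sit nearer C7 than O9 there.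

Behind both geometries and energies stands OrbMol v2, a neural network potential. The potential approximates ωB97M-V with def2-TZVPD. A small network taught on like steps at the potential's target DFT level adjusted the electronic energies and left the geometries unchanged. Gas-phase free energy (298 K and 1 atm, Grimme's treatment of low modes) is meant, counted from the starting minimum.

How high is the climb? The loss of acetic acid from this acetate comes with a 34.5 kcal/mol barrier. The blind forecast of 37.0 kcal/mol for the barrier lay 2.5 kcal/mol too high. Next comes a reaction energy of 4.2 kcal/mol between the minima at either end, where the products stay together as one complex. The barrier comes from a single starting conformer.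

Now the bonds. GFN2-xTB provided the bond orders, of Wiberg's kind. The new bond to hydrogen shows O9-H7 of length 1.46 Å in the transition state and a bond order of 0.25 for O9-H7. In the acetic acid, the same pair of atoms shows O9-H7 measuring 0.98 Å at the path's end.

The acetate group comes next, with a bond order of 1.45 for C4-O9 in the transition structure and a bond order of 1.46 for C4-O6. Between the two carbons of the alkene, the calculation shows a bond order of 1.35 for C1-C7.

What of the bond to the acetate oxygen? The reactant has an O6-C1 distance of 1.48 Å at the start of the path. The transition state has a bond order of 0.18 for O6-C1 in the transition state and an O6-C1 distance of 2.25 Å in the transition structure. The forecast of 2.35 Å for O6-C1 came out 0.10 Å too long.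

That leaves the methyl carbon and its hydrogen. The optimised reactant has C7-H7 measuring 1.09 Å in the path's first minimum. The transition state shows a bond order of 0.56 for C7-H7 at the saddle and a C7-H7 distance of 1.23 Å at the transition state. The forecast of 1.30 Å for C7-H7 ended up 0.07 Å too long. A hydrogen bond that is not drawn joins a hydroxyl hydrogen to O6 at all three points. The correction enters the electronic energy only, and the thermal terms are the potential's own.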